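How high is the barrier of this step, and what do I allow for on a next step of its class?

Begin with the groups at the reacting atoms. In the alkyne `C[C:6]#[C:8]C`, C6 and C8 are joined by the triple bond, and each carries one methyl group. In the sulfenic acid `C1CC([S:1][OH:9])C1`, S1 carries a cyclobutyl group and is bonded to O9, and O9 carries H9. The reaction as drawn is `C[C:6]#[C:8]C.C1CC([S:1][OH:9])C1>>C/[CH:6]=[C:8](\C)[S@:1](C1CCC1)=[O:9]`. The step drawn here, read from left to right, is a syn addition of a sulfenic acid to an alkyne over five centres, giving the vinyl sulfoxide.

Now take the bonds one by one. The O9-H9 bond breaks. Hydrogen H9 ends up on C6, where the C6-H9 bond forms. Sulfur S1 ends up on the other alkyne carbon, where the C8-S1 bond forms. C6-C8 drops to a double bond. The product has H9 and S1 on the same side of that double bond, the two methyl groups on the other side, and a sulfur-oxygen double bond at S1.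

The geometries come from B3LYP-D3(BJ)/def2-SVP; the barriers, electronic energies in the gas phase, count from the separated molecules. Between B3LYP/def2-SVP and B3LYP-D3(BJ)/def2-SVP this step's barrier moves by -7.4 kcal/mol: from 18.2 kcal/mol to 10.8 kcal/mol. Of its class 338 steps are computed alike: for them that move has a median of -6.4 kcal/mol, and eight of ten lie between -9.1 kcal/mol and -5.1 kcal/mol: this step lies inside that span. The barrier at B3LYP-D3(BJ)/def2-SVP of a next step computed alike is estimated by its barrier at B3LYP/def2-SVP with the class's median added, give or take 2.7 kcal/mol: it held in eight of ten or more of these steps. By themselves this step's two barriers differ by 7.4 kcal/mol; with the median added the sum reads 11.8 kcal/mol and misses by 1.0 kcal/mol: within the allowance. This step is itself among the 338 steps counted.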